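`C[C:3](=[S:6])[O:8][c:5]1ccccc1Oc1ccccc1>>C[C:3]([S:6][c:5]1ccccc1Oc1ccccc1)=[O:8]`

`C[C:3](=[S:6])[O:8][c:5]1ccccc1-c1ccccc1F>>C[C:3]([S:6][c:5]1ccccc1-c1ccccc1F)=[O:8]`

The two reactions shown share their class: either one, taken from left to right as drawn, is a 1,3 shift of an aryl group from oxygen to sulfur in O-aryl thiono compounds.

The same four labelled atoms carry the change in the phenoxy member and in the 2-fluorophenyl member: C3, which also bears a methyl group; S6; O8; and C5, a carbon of a benzene ring. On the left-hand side of each reaction, C3 is double-bonded to S6 and single-bonded to O8, and O8 links C3 to the ring at C5. On the right-hand side, S6 stands between C3 and C5, and O8 is a carbonyl oxygen on C3. The right-hand side has a new bond, C5-S6, and C5-O8 is lost. C3-S6 drops to a single bond, and O8-C3 rises to a double bond.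

The one group that is changed stands on the ring carbon next to C5. In the phenoxy member it is a phenoxy group, joined to that ring carbon through its own unlabelled oxygen atom, which is a different atom from O8. In the 2-fluorophenyl member it is a 2-fluorophenyl group, joined to that ring carbon by a direct carbon-carbon bond, with its fluorine on the carbon adjacent to that link in the second ring. On both sides of each reaction the group stands on that same ring carbon, one bond away from C5.

The four numbers rest on the structures optimised at B3LYP-D3(BJ)/def2-SVP; one definition serves both members: right-hand side less left-hand side, taken between the reactant and the product, each at its lowest located minimum; the reaction energies compared are electronic ones, for the gas phase; two reaction energies within 1.0 kcal/mol of each other are too close to call; otherwise the more negative one is named as the lower.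

The phenoxy member's reaction energy at M06-2X/def2-TZVP amounts to -11.6 kcal/mol, the 2-fluorophenyl member's to -10.2 kcal/mol; the difference comes to 1.4 kcal/mol, and the lower value belongs to the phenoxy member.

The reaction energies at ωB97M-V/def2-TZVP are -13.3 kcal/mol (the phenoxy member) and -11.7 kcal/mol (the 2-fluorophenyl member); the phenoxy member's reaction energy is the lower of the two, by 1.6 kcal/mol.

On paper, the 2-fluorophenyl member's reaction forwards and the phenoxy member's backwards add up to an exchange, whose energy is the 2-fluorophenyl member's reaction energy less the phenoxy member's.

The step from M06-2X/def2-TZVP to ωB97M-V/def2-TZVP changes the reaction energy of the phenoxy member by -1.7 kcal/mol and that of the 2-fluorophenyl member by -1.5 kcal/mol: the difference goes from +1.4 kcal/mol to +1.6 kcal/mol, a change of 0.2 kcal/mol.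

Within the class (160 counted pairs from 145 reactions), signs aside, the median is 1.3 kcal/mol for a reaction energy's shift and 0.1 kcal/mol for a difference's change, and 0.2 kcal/mol bounds the change in eight pairs out of ten; a lower member can be named at M06-2X/def2-TZVP in 52 pairs: at ωB97M-V/def2-TZVP the same member is lower in 50, the other in none, and the call is too close in 2; the pairs counted for the class include this pair.

Looking ahead to the next pair of this class, no correction is applied: the difference at M06-2X/def2-TZVP is taken over at ωB97M-V/def2-TZVP, and eight times out of ten that misses by 0.2 kcal/mol or less; the ranking is kept in 50 of 52 ranked pairs; one reaction energy alone shifts by 1.3 kcal/mol in the median, at least double the 0.1 kcal/mol of a difference; the counts compare one setting with the other and give no verdict on either level.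

This pair: a change of 0.2 kcal/mol in the difference, within the 0.2 kcal/mol that covers eight pairs in ten; and the phenoxy member keeps the lower reaction energy from M06-2X/def2-TZVP to ωB97M-V/def2-TZVP.

How often such an estimate holds was counted on some computed cases of the class; for further cases it may hold less often.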